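What changes at each atom in this step, and how high is its barrier?

Let us start with the groups on the reacting atoms, which the drawing gives: `Cc1ccc([C:5]#[C:1][CH2:3][O:8][S@@:6](C)=O)cc1>>Cc1ccc([C:5](=[C:1]=[CH2:3])[S:6](C)(=O)=[O:8])cc1`. As drawn, from left to right, this step is a [2,3] rearrangement of a propargyl sulfinate to an allenyl sulfone. Take the reactant from its aryl end. C5 bears the para-methylphenyl ring and shares a triple bond with C1. C1 is joined to C3, a methylene carbon that carries O8. O8 links C3 to S6, and S6, a stereocentre as drawn, bears a methyl group and one doubly bonded oxygen.

Now the changes. The C3-O8 bond breaks and the C5-S6 bond forms. The C5-C1 bond drops to a double bond, the C1-C3 bond rises to a double bond, and the O8-S6 bond rises to a double bond. What is new in the product is an allene along C5, C1 and C3, with C3 as its methylene end, and a sulfone at S6, which now bears two doubly bonded oxygens and is attached to C5.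

Barriers from the reactant at its lowest located minimum, in electronic energy, in the gas phase, on geometries optimised at B3LYP-D3(BJ)/def2-SVP. Between M06-2X/def2-TZVP and ωB97M-V/def2-TZVP this step's barrier moves by -2.6 kcal/mol: from 37.0 kcal/mol to 34.4 kcal/mol. In its class the 85 steps computed alike have a median move of -2.7 kcal/mol; the middle eight tenths reach from -3.8 kcal/mol to -1.9 kcal/mol: this step lies inside that span. The class's median added to the barrier at M06-2X/def2-TZVP estimates the barrier at ωB97M-V/def2-TZVP for a next step computed alike, 1.1 kcal/mol being the allowance: eight of ten or more of the steps counted came within the allowance. With nothing added this step's barriers at M06-2X/def2-TZVP and at ωB97M-V/def2-TZVP lie 2.6 kcal/mol apart; once the median is added the distance is 0.1 kcal/mol (the sum: 34.3 kcal/mol): within the allowance. The 85 steps counted include this step.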